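Groups at the reacting atoms come straight off the drawing: `C[Si](C)(C)C/C=[C:3]1/[CH2:8][C:4](=O)[O:2]1>>C[Si](C)(C)CC=[C:3]=[CH2:8].O=[C:4]=[O:2]`.

The step drawn here, read from left to right, is a loss of carbon dioxide from a 4-alkylidene beta-lactone to an allene.

The reactant holds a four-membered ring with one oxygen in it. C4 is the carbonyl carbon of the ring ester: it carries the exocyclic oxygen and is bonded to the ring oxygen O2 and to C8. C8 is a methylene between C4 and C3. C3 bears O2 and has an exocyclic double bond to an alkene carbon with one hydrogen, and that carbon carries a methylene linked to a trimethylsilyl group.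

Two bonds break, C8-C4 and O2-C3. C4-O2 rises to a double bond, and C4 ends up in carbon dioxide, `O=C=O`, with a double bond to each oxygen. C8-C3 rises to a double bond, which gives the allene `[CH2:8]=[C:3]=CC[Si](C)(C)C`: C3 now bears two double bonds, one to C8 and one to its alkene neighbour, and C8 is a terminal methylene.

Barriers from the reactant at its lowest located minimum, in electronic energy, in the gas phase, on geometries optimised at B3LYP-D3(BJ)/def2-SVP. This step's barrier is 43.4 kcal/mol at B3LYP-D3(BJ)/def2-SVP and 40.2 kcal/mol at B3LYP-D3(BJ)/def2-TZVP: it moves by -3.2 kcal/mol. The class's own record, 60 steps computed alike: a median move of -3.6 kcal/mol, eight of ten from -4.1 kcal/mol to -2.8 kcal/mol: this step lies inside that span. Take the barrier at B3LYP-D3(BJ)/def2-SVP of a next step computed alike and add the median of its class; the barrier at B3LYP-D3(BJ)/def2-TZVP should lie within 0.8 kcal/mol of that: of the steps counted, eight of ten or more bear that out. Left as it stands, this step's 43.4 kcal/mol at B3LYP-D3(BJ)/def2-SVP lies 3.2 kcal/mol from its barrier at B3LYP-D3(BJ)/def2-TZVP; the sum with the median, 39.8 kcal/mol, is 0.4 kcal/mol off, within the allowance. This step is one of the 60 steps counted. B3LYP-D3(BJ)/def2-TZVP puts this step's barrier too low: on the same geometries ωB97M-V/def2-TZVP gives 47.5 kcal/mol.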